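`C[C:1](=O)[O:5]/[CH:8]=[CH:4]\[CH:3]=[N:6]\c1cccc(Cl)c1>>C[C:1](=O)[N:6](c1cccc(Cl)c1)/[CH:3]=[CH:4]\[CH:8]=[O:5]`

`C[C:1](=O)[O:5]/[CH:8]=[CH:4]\[CH:3]=[N:6]\C1OCCO1>>C[C:1](=O)[N:6](C1OCCO1)/[CH:3]=[CH:4]\[CH:8]=[O:5]`

Each of the two reactions drawn here, read from left to right, is a 1,5-shift of an acyl group from oxygen to nitrogen.

In the 3-chlorophenyl member and the 1,3-dioxolan-2-yl member alike, an acetyl group is carried on O5 through its carbonyl carbon C1, and a chain of three carbons, C8, C4 and C3, runs from O5 to the imine nitrogen N6. Each reactant is an enol acetate at one end and an imine at the other: O5 is singly bonded to C8, C8 is double-bonded to C4, C4 is singly bonded to C3, and C3 is double-bonded to N6. In both reactions the bond N6-C1 forms and the bond O5-C1 breaks. Along the chain, C3-C4 rises to a double bond, C8-O5 rises to a double bond, N6-C3 drops to a single bond, and C4-C8 drops to a single bond. The one group that is changed stands on N6, directly on an atom that gains a bond. The 3-chlorophenyl member has there a benzene ring that carries chlorine meta to the ring carbon bonded to N6. The 1,3-dioxolan-2-yl member has a saturated five-membered ring with two oxygen atoms, attached through the carbon between them. Each product is a tertiary amide in which N6 bears the acetyl group, the changed group and C3, with an aldehyde at the other end of the chain, formed by C8 and O5.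

At 1.0 kcal/mol or less a gap counts as too close to call; for either member a barrier is the height above the reactant at its lowest located minimum; the geometries come from B3LYP-D3(BJ)/def2-SVP for both kinds of energy, the harmonic frequencies from the same level; every barrier below is computed at B3LYP-D3(BJ)/def2-SVP in the gas phase; a free energy here means 298.15 K and an ideal gas at 1 atm for every molecule. In electronic energy, the 3-chlorophenyl member has a barrier of 13.4 kcal/mol and the 1,3-dioxolan-2-yl member one of 10.6 kcal/mol, a gap of 2.8 kcal/mol with the 1,3-dioxolan-2-yl member as the lower. In free energy one finds a barrier of 15.6 kcal/mol for the 3-chlorophenyl member and of 13.3 kcal/mol for the 1,3-dioxolan-2-yl member; the gap is 2.3 kcal/mol, and the lower barrier is the 1,3-dioxolan-2-yl member's. Going from electronic energy to free energy, the barrier of the 3-chlorophenyl member moves by +2.2 kcal/mol, that of the 1,3-dioxolan-2-yl member by +2.7 kcal/mol: the gap (the 1,3-dioxolan-2-yl member's barrier less the 3-chlorophenyl member's) goes from -2.8 kcal/mol to -2.3 kcal/mol and so moves by 0.5 kcal/mol. Among 171 counted pairs that 150 reactions of the class form, the same change of the kind of energy moves a barrier by 2.2 kcal/mol in the median and a pair's gap by 0.4 kcal/mol, sizes without sign; eight of ten gaps move by 1.0 kcal/mol or less; 103 of the pairs have a gap that is called in electronic energy: in free energy the order is kept in 92 of these, turned round in none and too close to call in 11; the count takes in this pair too. As for a further pair of this class, carry the gap over from electronic energy to free energy unchanged and allow 1.0 kcal/mol, which covers eight cases of ten; the barriers themselves move at least twice as far: 2.2 kcal/mol in the median against 0.4 kcal/mol; what is counted is what the change of the kind of energy does to a pair's gap, not the error of the harmonic treatment. The gap of this pair moves by 0.5 kcal/mol, which lies within the 1.0 kcal/mol that covers eight cases of ten; and the order stands: the lower barrier is the 1,3-dioxolan-2-yl member's in electronic energy and in free energy.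

How often such an estimate holds was counted on some computed cases of the class; for further cases it may hold less often.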